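In this case the drawn structures already say a good deal about the atoms that react and the groups those atoms carry. The azine `Cc1nncnn1` is a six-membered ring of four nitrogen atoms and two carbon atoms, with a methyl group on one carbon and a hydrogen on the other. The alkene `CO/C=C/[N+](=O)[O-]` has a methoxy group on one carbon of its double bond and a nitro group on the other.

The labels place these groups in the reaction: `C[c:3]1[n:11][n:2][cH:1][n:7][n:4]1.CO/[CH:6]=[CH:8]/[N+](=O)[O-]>>CO[C@@H:6]1[C@:3]2(C)[N:11]=[N:2][C@@H:1]([N:7]=[N:4]2)[C@H:8]1[N+](=O)[O-]`. C3 bears the methyl group and stands between N4 and N11. C1 bears the hydrogen and stands between N2 and N7. On the alkene, C6 bears the methoxy group and C8 the nitro group, and each of these two carbons also carries one hydrogen. As drawn, C3-C6 and C1-C8 are the two new bonds, so the methoxy carbon is joined to the methyl carbon and the nitro carbon to the ring carbon with the hydrogen. C6-C8 drops to a single bond. N4-N7 and N11-N2 rise to double bonds, while C3-N4, C3-N11, N7-C1 and N2-C1 drop to single bonds. On the product side, C3 and C1 are linked by three bridges: N4 and N7, N11 and N2, C6 and C8. All four reacting carbons keep their groups.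

As drawn, from left to right, this step is a Diels-Alder reaction of an azine with an alkene.

The setting, unless another is named: electronic energy, B3LYP-D3(BJ)/def2-SVP, the gas phase; a barrier is measured from the complex of the two partners. By bond order is meant the Wiberg bond order in the IAO basis, by charge the IAO charge. The path runs in one stage.

What lengths and bond orders do C3-C6 and C1-C8 have along the path? 24% of the way along the stretch of the path in which the bonds change the electronic energy at B3LYP-D3(BJ)/def2-SVP in the gas phase lies 17.2 kcal/mol above the complex of the two partners; C3-C6 measures 2.50 Å (bond order 0.10), C1-C8 measures 2.28 Å (0.16).

Where does the transition state lie? The transition state is reached at 51% of the stretch of the path in which the bonds change. Judged by how far the bond changes have come at the transition state, 42% on average (under 40% early, over 60% late), the transition state is central; the per cent of the stretch says where it lies on the way, which is another measure.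

How high does the energy stand there? The calculation gives a 25.0 kcal/mol barrier at B3LYP-D3(BJ)/def2-SVP in the gas phase, in electronic energy, above the complex of the two partners, and beside it a 27.5 kcal/mol barrier at ωB97M-V/def2-TZVP//B3LYP-D3(BJ)/def2-SVP in the gas phase, in electronic energy, above the complex of the two partners.

And what do C3-C6 and C1-C8 show at a point beyond the transition state? 74% of the way along the stretch of the path in which the bonds change the electronic energy at B3LYP-D3(BJ)/def2-SVP in the gas phase lies 18.5 kcal/mol above the complex of the two partners; C3-C6 measures 2.06 Å (bond order 0.53), C1-C8 measures 1.69 Å (0.80).

The path goes on beyond the point at 74% of that stretch: the energy there is still 19.9 kcal/mol above the minimum at the product end of the path. The step has a -1.4 kcal/mol reaction energy at B3LYP-D3(BJ)/def2-SVP in the gas phase, in electronic energy, between the minima at the two ends of the path. On the same geometries the more reliable ωB97M-V/def2-TZVP gives this step a reaction energy of -8.2 kcal/mol.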